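Let us start with what is drawn on the board, `COC(=O)C[C:2]([CH2:9][O:5][CH:1]=[CH2:6])=[CH2:3]`. O5 joins a vinyl group, C1 and C6, to the methylene C9. C9 hangs on C2, which carries the terminal methylene C3 and, as its other substituent, a methylene bearing the methyl ester. C1, C6 and C3 carry only hydrogens. Going round, C6, C1, O5, C9, C2 and C3 make up the six reacting atoms, and the transition state is a chair. C6-C3 forms and O5-C9 breaks. C1-O5 rises to a double bond, as does C9-C2. C6-C1 drops to a single bond, and C2-C3 drops to a single bond too. What we end with is the aldehyde `C=C(CCC=O)CC(=O)OC`.

Before any number we have a blind forecast to retell. The forecaster reasoned that the unsubstituted ends of the array would neither get in the way of the new bond nor help the breaking one. It thought the ester arm on C2 was not conjugated with the reacting atoms, so it expected only a small change from the barrier of a plain allyl vinyl ether. For the reaction energy, the forecaster argued that the new carbonyl and the new carbon-carbon single bond should outweigh the bonds given up. It expected a further small gain from the substitution of the product alkene, a mistaken premise, since that alkene is no more substituted than the reactant's C2-C3 double bond.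

Now we need a convention: unless something else is named, an energy here is an electronic energy at ωB97M-V/def2-TZVP on geometries from B3LYP-D3(BJ)/def2-SVP in the gas phase, and a barrier is counted from the reactant at its lowest located minimum. For the saddle point we then have a barrier of 32.5 kcal/mol in electronic energy above the reactant at its lowest located minimum at ωB97M-V/def2-TZVP//B3LYP-D3(BJ)/def2-SVP in the gas phase. On the height of the climb, the blind forecast of 28.0 kcal/mol for the barrier in electronic energy above the reactant at its lowest located minimum at ωB97M-V/def2-TZVP//B3LYP-D3(BJ)/def2-SVP in the gas phase was 4.5 kcal/mol too low. The product side comes out as a -16.5 kcal/mol reaction energy in electronic energy between the separate, relaxed molecules of the two sides at ωB97M-V/def2-TZVP//B3LYP-D3(BJ)/def2-SVP in the gas phase. The blind forecast of -18.0 kcal/mol for the reaction energy in electronic energy between the separate, relaxed molecules of the two sides at ωB97M-V/def2-TZVP//B3LYP-D3(BJ)/def2-SVP in the gas phase was 1.5 kcal/mol too low, which counts as a hit.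

The same saddle point carries other numbers, so we walk through the kinds of energy. With the vibrations at their lowest level counted in, going from electronic energy to electronic energy with zero-point energy at B3LYP-D3(BJ)/def2-SVP in the gas phase moves the barrier, counted from the reactant at its lowest located minimum, by 0.8 kcal/mol, which counts as about the same. Next, going from electronic energy to enthalpy at B3LYP-D3(BJ)/def2-SVP in the gas phase lowers the barrier, counted from the reactant at its lowest located minimum, by 1.5 kcal/mol. Then, going from electronic energy to free energy (harmonic, 1 atm) at B3LYP-D3(BJ)/def2-SVP in the gas phase raises the barrier, counted from the reactant at its lowest located minimum, by 2.1 kcal/mol. In the treatment of low modes after Grimme, each vibration's entropy lies between that of a harmonic oscillator and that of a free rotor, closer to the rotor the softer the vibration, while zero-point energy and enthalpy stay harmonic. With it, the calculation yields a barrier of 33.3 kcal/mol in free energy (low modes after Grimme, 1 atm) above the reactant at its lowest located minimum at ωB97M-V/def2-TZVP//B3LYP-D3(BJ)/def2-SVP in the gas phase. Back with the harmonic treatment, in the other standard state, we write a barrier of 34.6 kcal/mol in free energy (harmonic, 1 M) above the reactant at its lowest located minimum at ωB97M-V/def2-TZVP//B3LYP-D3(BJ)/def2-SVP in the gas phase.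

Last, we keep the geometries and change the level: the barrier in electronic energy above the reactant at its lowest located minimum in the gas phase, always with the saddle point and the minima on both sides as optimised at B3LYP-D3(BJ)/def2-SVP, comes to 25.8 kcal/mol at B3LYP-D3(BJ)/def2-SVP, 28.8 kcal/mol at B3LYP/6-31G(d), 26.0 kcal/mol at B3LYP-D3(BJ)/def2-TZVP, 33.1 kcal/mol at ωB97X-D/def2-SVP and 32.5 kcal/mol at ωB97M-V/def2-TZVP. Against the geometry's own level, set against B3LYP-D3(BJ)/def2-SVP, B3LYP-D3(BJ)/def2-TZVP//B3LYP-D3(BJ)/def2-SVP moves the barrier, counted from the reactant at its lowest located minimum, by 0.2 kcal/mol, which counts as about the same, both in electronic energy in the gas phase. With the other small basis, set against B3LYP-D3(BJ)/def2-SVP, B3LYP/6-31G(d)//B3LYP-D3(BJ)/def2-SVP raises the barrier, counted from the reactant at its lowest located minimum, by 3.1 kcal/mol, both in electronic energy in the gas phase (this shift includes the effect of dropping the dispersion correction). And for the remaining functional, set against B3LYP-D3(BJ)/def2-SVP, ωB97X-D/def2-SVP//B3LYP-D3(BJ)/def2-SVP raises the barrier, counted from the reactant at its lowest located minimum, by 7.3 kcal/mol, both in electronic energy in the gas phase.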